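`N#Cc1ccc([N:4]=[N+:5]=[N-:6])cc1.C/[CH:2]=[CH:8]\C=O`

Five atoms make up the ring in which the bonds change: N4, N5 and N6 of the azide, and C2 and C8 of the alkene. The reaction as drawn is `N#Cc1ccc([N:4]=[N+:5]=[N-:6])cc1.C/[CH:2]=[CH:8]\C=O>>C[C@@H:2]1[N:4](c2ccc(C#N)cc2)[N:5]=[N:6][C@@H:8]1C=O`. The step drawn here, read from left to right, is a 1,3-dipolar cycloaddition of an azide to an alkene.

Take the azide first. N4 is bonded to a benzene ring that carries the cyano group opposite it, and the chain of N4, N5 and N6 is drawn with a formal positive charge on N5 and a formal negative charge on N6. In the alkene, C2 carries the methyl group, C8 carries the aldehyde group, and the two carbons are joined by a double bond.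

Setting the two sides of the drawing against each other gives the bonds that change. Two new bonds form, N4-C2 and N6-C8. C2-C8 drops to a single bond. N4-N5 drops to a single bond. N5-N6 is drawn double on both sides. The product carries no formal charge on N5 or N6, N4 keeps its bond to the benzene ring, and C2 and C8 each keep their substituent and become stereocentres.

What stays open lies along the path. The level is B3LYP-D3(BJ)/def2-SVP in the gas phase, the energies are given in electronic energy and a barrier is counted from the complex of the two partners, unless something else is named. By bond order is meant the Wiberg bond order in the IAO basis.

Look at N4 and C2, and at N6 and C8. How far apart do these atoms stand on the climb, and what does the energy come to there? Once 24% of the stretch of the path in which the bonds change lies behind, the electronic energy at B3LYP-D3(BJ)/def2-SVP in the gas phase has come to 15.5 kcal/mol above the complex of the two partners; N4-C2 measures 2.31 Å (bond order 0.16), N6-C8 measures 2.44 Å (0.13).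

Where does the transition state lie? The transition state lies at 46% of the stretch of the path in which the bonds change. Its structure is s-cis: the oxygen of the carbonyl group on C8 stands on the same side of its bond to C8 as the double bond C2-C8.

How high does the transition state stand? The calculation finds a barrier that comes to 19.1 kcal/mol in electronic energy above the complex of the two partners at B3LYP-D3(BJ)/def2-SVP in the gas phase. Beside it stands a barrier that comes to 23.0 kcal/mol in electronic energy above the complex of the two partners at ωB97M-V/def2-TZVP//B3LYP-D3(BJ)/def2-SVP in the gas phase.

How far have the bond changes come at the transition state? Judged by how far the bond changes have come at the transition state, 36% on average (under 40% early, over 60% late), the transition state is early; the per cent of the stretch says where it lies on the way, which is another measure. Along the path the bonds change in one stage.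

Back to N4 and C2, and to N6 and C8: what do these pairs of atoms measure towards the close of the stretch in which the bonds change? Once 99% of the stretch of the path in which the bonds change lies behind, the electronic energy at B3LYP-D3(BJ)/def2-SVP in the gas phase has come to 8.1 kcal/mol below the complex of the two partners; N4-C2 measures 1.55 Å (bond order 0.90), N6-C8 measures 1.56 Å (0.92). The point at 99% of that stretch is not the path's end: its energy stands 7.6 kcal/mol above the minimum at the product end of the path. The whole step has a -15.7 kcal/mol reaction energy in electronic energy between the minima at the two ends of the path at B3LYP-D3(BJ)/def2-SVP in the gas phase.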